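Look at the groups on the reacting atoms of this reaction: `CC(C)[C:4]1=[CH:6][CH2:5][N:8]=[N:2][C@@H:3]1C>>CC(C)/[C:4]([CH:6]=[CH2:5])=[CH:3]\C.[N:8]#[N:2]`. As drawn, from left to right, this step is a retro-Diels-Alder loss of dinitrogen from a 3,6-dihydropyridazine to a diene.

What sits where in the reactant, `CC(C)[C:4]1=[CH:6][CH2:5][N:8]=[N:2][C@@H:3]1C`? You have a six-membered ring of four carbons and two nitrogens. Begin at C3: it carries a methyl group and one hydrogen, and as drawn it is a stereocentre. Its neighbour C4 carries the isopropyl group and has no hydrogen. C6 carries one hydrogen, and C5 is a methylene carbon with two. And the nitrogens? N2 and N8 carry no substituent; they are joined to each other by a double bond, N2 is bonded to C3 and N8 to C5. The second double bond of the ring is C4-C6.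

Which bonds have to change? All six bonds of the ring do, as you can read from the two sides of the arrow. Two bonds break: C5-N8 and C3-N2, the two links between nitrogen and carbon. This releases N2 and N8 as dinitrogen, `[N:8]#[N:2]`, in which N2-N8 is a triple bond. In the carbon chain, C6-C4 drops to a single bond, while C5-C6 rises to a double bond and C4-C3 rises to a double bond. Does any hydrogen move? None does: each carbon keeps the hydrogens it carries in the reactant. What is left is the open diene `[CH2:5]=[CH:6]/[C:4](=[CH:3]/C)C(C)C`, with C5 as a methylene end and with C3, still bearing its methyl group, in a double bond drawn with a defined geometry.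

Gas phase, electronic energies, barriers from the reactant at its lowest located minimum; the geometries come from B3LYP-D3(BJ)/def2-SVP. From B3LYP/def2-SVP to B3LYP-D3(BJ)/def2-SVP this step's barrier goes from 9.6 kcal/mol to 9.5 kcal/mol: by -0.1 kcal/mol. Of its class 326 steps are computed alike: for them that move has a median of -0.2 kcal/mol, and eight of ten lie between -0.8 kcal/mol and +0.4 kcal/mol: this step lies inside that span. A small median move, -0.2 kcal/mol: on a next step of this class computed alike allow for 0.6 kcal/mol around the barrier at B3LYP/def2-SVP with the median added: so near the sum came to the barrier at B3LYP-D3(BJ)/def2-SVP in eight of ten or more of these steps. For this step the sum is 9.4 kcal/mol and the barrier at B3LYP-D3(BJ)/def2-SVP 9.5 kcal/mol: 0.1 kcal/mol apart, within the allowance.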